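In the step `C[C:9](=[C:7](C)C)[NH:6][C:4](=O)O>>[H]/[N:6]=[C:9](\C)[C:7](C)(C)[C:4](=O)O`, which bonds change, and what barrier does the calculation find? C4-C7 has to be made and N6-C4 has to be broken. A class means here the same pattern of bonds that form, break or change their order, between the same elements; its members are steps of two public data sets, computed anew. The reactant is a carbamic acid built on an alkene. N6 bears one hydrogen and is joined to the acid carbon C4 and to the alkene carbon C9. C4 bears a carbonyl oxygen and a hydroxyl group. C9 bears one methyl group and stands in a double bond to C7, which bears two methyl groups. Neither alkene carbon bears a hydrogen. One molecule gives one molecule, an isomer of the reactant, with no atom lost or gained. The carboxyl group passes whole from N6 to C7: C4 keeps both its oxygens, and the hydroxyl hydrogen stays on its oxygen. The hydrogen on N6 stays on N6, so the step moves no hydrogen between atoms. N6-C9 rises to a double bond, and C9-C7 drops to a single bond. The four atoms C4, N6, C9 and C7 are the reacting atoms, and at the saddle point they form a ring of four atoms. The product is an imine that carries a carboxylic acid. N6 now bears its hydrogen and C9 alone. C9 bears its methyl group, N6 and C7. C7 now has four carbon neighbours: two methyl groups, C9 and C4. Both barriers are electronic energies in the gas phase, counted from the minimum at the reactant end of the path, on geometries from B3LYP-D3(BJ)/def2-SVP. Between B3LYP/def2-SVP and B3LYP-D3(BJ)/def2-SVP this step's barrier moves by -0.3 kcal/mol: from 59.8 kcal/mol to 59.5 kcal/mol. Of its class 196 steps are computed alike: for them that move has a median of -0.1 kcal/mol, and eight of ten lie between -1.3 kcal/mol and +0.7 kcal/mol: this step lies inside that span. A small median move, -0.1 kcal/mol: what counts on a next step of this class computed alike is the allowance, 1.2 kcal/mol around the barrier at B3LYP/def2-SVP with the median added: it held in eight of ten or more of these steps. On this step itself 59.8 kcal/mol with the median added gives 59.7 kcal/mol, 0.2 kcal/mol from the 59.5 kcal/mol at B3LYP-D3(BJ)/def2-SVP: within that allowance; with nothing added the two barriers lie 0.3 kcal/mol apart; this step is one of the 196 steps counted.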